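Look at this step the way the forecaster had to. It had the two structures, the list of bonds that change, the level and the medium, and it had no number from the calculation. Here is the reaction as it saw it: `C/[C:5](N)=[C:7](/C)[CH:3](O)[NH2:9]>>C[C:5](N)(/[C:7](C)=[CH:3]/O)[NH2:9]`. Read it with me. In the reactant, C3 carries the hydroxyl group and N9, C5 carries an amino group and a methyl group, and C7 carries a methyl group and is double bonded to C5. Now follow the labels across the arrow. C3-N9 breaks and C5-N9 forms, so the nitrogen moves from C3 to C5. C7-C5 drops to a single bond, and C3-C7 rises to a double bond. The product has two nitrogens on C5 and the hydroxyl group on a doubly bonded C3.

What would you write down from that alone? The forecaster pictured N9 bridging C3 and C5 in a tight four-centre arrangement. The forecaster reasoned that a shift of this kind would be orbitally unfavourable, so the barrier should be intrinsically high. It argued that the hydroxyl group on C3 and the amino group on C5 would stabilise positive character at C3. It thought that a polarised crossing with an ion-pair flavour should lie below a purely covalent one. The forecaster concluded that these two effects should fix its estimate of the barrier. The forecaster reasoned that the reaction would be close to thermoneutral and that the two carbons would share the nitrogen at the crossing. It concluded that the transition state should be central, with both partial bonds long and C3-N9 slightly shorter than C5-N9.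

Now to the calculation. How high is the crossing? Barriers are counted from the minimum at the reactant end of the path; unless something else is named they are given in electronic energy, in the gas phase, at ωB97M-V/def2-TZVP//B3LYP-D3(BJ)/def2-SVP. The barrier in electronic energy above the minimum at the reactant end of the path in the gas phase, always with the saddle point and the minima on both sides as optimised at B3LYP-D3(BJ)/def2-SVP, comes to 62.1 kcal/mol at B3LYP-D3(BJ)/def2-SVP, 67.3 kcal/mol at M06-2X/def2-TZVP and 65.3 kcal/mol at ωB97M-V/def2-TZVP. The blind forecast of 42.0 kcal/mol for the barrier in electronic energy above the minimum at the reactant end of the path at ωB97M-V/def2-TZVP//B3LYP-D3(BJ)/def2-SVP in the gas phase came out 23.3 kcal/mol too low.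

What does the top of the crossing look like? The calculation locates a saddle point with a single imaginary frequency of 458i cm-1. Of the stretching of the two forming and breaking bonds in the imaginary mode, C3-N9 makes up 53%.

Take the breaking bond next. You begin with C3-N9 measuring 1.45 Å at the reactant end of the path and arrive at C3-N9 measuring 2.30 Å at the transition state. The forecast of 2.05 Å for C3-N9 came out 0.25 Å too short.

And the forming bond? The optimised structure has C5-N9 measuring 2.34 Å. The forecast of 2.15 Å for C5-N9 came out 0.19 Å too short. The path ends with C5-N9 measuring 1.47 Å at the product end of the path.

How far has each bond come, and what has happened to the charge on the atom in motion? The charges are IAO charges and the bond orders are of Wiberg's kind, in the IAO basis, at B3LYP-D3(BJ)/def2-SVP. For N9 you go from a charge of -0.55 e on N9 at the reactant end of the path to a charge of -0.77 e on N9 at the transition state. The two bonds to N9 show a C5-N9 bond order of 0.32 and a C3-N9 bond order of 0.35. In the carbon chain you find a C7-C5 bond order of 1.29 and a C3-C7 bond order of 1.38. C5-N9 stands at 32% of its change in bond order, and C3-N9 stands at 66% of its change in bond order. The two forming and breaking bonds have made 49% of their change in bond order on average, with a synchronicity of 0.65 at the transition state.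

So where on the path does the saddle point stand? The blind forecast that the transition state would be central holds: the saddle point is central.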